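How far does the barrier of this step shift between two kinds of calculation, and what do I allow for on a next step of its kind?

Start with the groups on the reacting atoms, in the reaction as drawn: `C/[C:5]([CH:3]=O)=[C:2](\N)[CH:7]=O>>C[C:5]#[C:2]N.O=[CH:7][CH:3]=O`. Its class: steps of two public data sets, computed anew, in which bonds between the same elements form, break and change their order in the same pattern. The reactant is a single open-chain molecule built around one carbon-carbon double bond, C2-C5. C5 carries a methyl group and the formyl group of C3. C2 carries an amino group and the formyl group of C7. The double bond is drawn with the methyl and amino groups on one side and the two formyl groups on the other, so C3 and C7 stand on the same side of it. Each formyl carbon bears one hydrogen and a doubly bonded oxygen, and these stay in place throughout the step. The methyl and amino groups also stay on their carbons.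

Now take the bonds that change. C2-C7 breaks and C5-C3 breaks, so each formyl group leaves the carbon that held it in the reactant. C7-C3 forms, which joins the two formyl carbons to each other. C2-C5 rises to a triple bond. At the saddle point the reacting atoms C2, C5, C3 and C7 form a ring of four atoms. One molecule gives two: in the first, C5 bears the methyl group and C2 the amino group across the new triple bond; in the second, the new bond links two carbons that each bear a hydrogen and an oxygen.

Counted from the minimum at the reactant end of the path: electronic energies, gas phase, geometries from B3LYP-D3(BJ)/def2-SVP throughout. This step's barrier reads 94.4 kcal/mol at M06-2X/def2-TZVP and 93.9 kcal/mol at ωB97M-V/def2-TZVP, a move by -0.5 kcal/mol. That move has a median of -0.1 kcal/mol in its class (64 steps computed alike) and runs from -2.3 kcal/mol to +1.7 kcal/mol in eight of ten: this step lies inside that span. Between M06-2X/def2-TZVP and ωB97M-V/def2-TZVP the class's median move is small, -0.1 kcal/mol: on a next step of this class computed alike it is the allowance that counts: 2.2 kcal/mol around the barrier at M06-2X/def2-TZVP with the median added, as in eight of ten or more of these steps. For this step the sum is 94.3 kcal/mol and the barrier at ωB97M-V/def2-TZVP 93.9 kcal/mol: 0.4 kcal/mol apart, within the allowance; taken as it is, the barrier at M06-2X/def2-TZVP misses that at ωB97M-V/def2-TZVP by 0.5 kcal/mol; this step is itself among the 64 steps counted.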